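Start with the groups that sit on the reacting atoms in this reaction: `FC(F)(F)[C:5]#[N+:3][O-:7].FC(F)[C:4](C(F)(F)F)=[O:6]>>FC(F)[C@@:4]1(C(F)(F)F)[O:7][N:3]=[C:5](C(F)(F)F)[O:6]1`. The step drawn here, read from left to right, is a 1,3-dipolar cycloaddition of a nitrile oxide to a carbonyl group. What do you have on the left? In `[O-:7][N+:3]#[C:5]C(F)(F)F`, the carbon C5 carries a trifluoromethyl group and is joined by a triple bond to N3; N3 bears a formal plus charge and holds O7, which bears a formal minus charge. The partner, `[O:6]=[C:4](C(F)F)C(F)(F)F`, is a ketone: its carbonyl carbon C4, double-bonded to O6, carries a trifluoromethyl group on one side and a difluoromethyl group on the other. Where is the hydrogen in all this? It sits on the difluoromethyl carbon, next to C4, beside two fluorines. Which new bonds do you have to make? Two: C5-O6 forms, joining the nitrile oxide carbon to the carbonyl oxygen, and O7-C4 forms, joining the nitrile oxide oxygen to the carbonyl carbon. And the old multiple bonds? O6-C4 drops to a single bond, while C5-N3, drawn triple on the left, is drawn double on the right. What do you get? The product `FC(F)[C@@:4]1(C(F)(F)F)[O:7][N:3]=[C:5](C(F)(F)F)[O:6]1` has a five-membered ring holding both oxygens, N3, C4 and C5, and no atom in it bears a formal charge. C4 now carries four different groups, and the drawing gives it one definite configuration. No structure was relaxed in a solvent model: each such model acts on the gas-phase geometries as they are; as its zero a barrier has the separated molecules; barriers are told in electronic energy, at B3LYP-D3(BJ)/def2-SVP. This step's barrier stands at 6.6 kcal/mol in the gas phase and at 9.7 kcal/mol in a conductor-like polarizable continuum model of acetonitrile: a change of +3.1 kcal/mol. Taking the 72 counted steps of the class together, the shifts centre on a median of +2.8 kcal/mol, with eight of ten inside +2.3 kcal/mol to +3.5 kcal/mol; this step belongs to those counted and lies within that span. Turning to a further step of this class, the estimate of the barrier in the conductor-like model of acetonitrile is the value in the gas phase plus 2.8 kcal/mol, the margin being 0.7 kcal/mol (so far does the span reach from its median); the margin tells how well the one medium's barrier can stand in for the other's, nothing on the continuum model's accuracy. Carried out on this step, the rule gives 6.6 kcal/mol plus 2.8 kcal/mol, that is 9.4 kcal/mol, while the conductor-like model of acetonitrile gives 9.7 kcal/mol; the two lie 0.3 kcal/mol apart, inside the margin; had nothing been added, 3.1 kcal/mol would lie between the two.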